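`[CoH:1]<-1(<-[C-]#[O+])(<-[C-:4]#[O+])(<-[C-]#[O+])<-[CH2:2]=[CH:3]1c1ccc(C(=O)N/N=C/c2sc(cc2)[N+](=O)[O-])cc1`

The organic partner is an alkene, C2-C3, held side-on by Co1, and C3 carries a benzene ring with an acylhydrazone that ends in a nitrothiophene. Here is the step, starting from the alkene complex of a cobalt hydride: `[CoH:1]<-1(<-[C-]#[O+])(<-[C-:4]#[O+])(<-[C-]#[O+])<-[CH2:2]=[CH:3]1c1ccc(C(=O)N/N=C/c2sc(cc2)[N+](=O)[O-])cc1>>[Co:1]([CH2:2][CH2:3]c1ccc(C(=O)N/N=C/c2ccc([N+](=O)[O-])s2)cc1)(<-[C-]#[O+])(<-[C-:4]#[O+])<-[C-]#[O+]`

What does the hydride on Co1 do to this alkene? In kind, the step is an insertion of an alkene into a cobalt-hydrogen bond that gives the linear alkyl. At the start Co1 bears three carbon monoxide ligands. The coordinates and energies rest on OrbMol v2 (a neural network potential); OrbMol v2 imitates ωB97M-V/def2-TZVPD, and a small network taught at this level on like steps corrected both geometries and energies. C3-H1 forms while Co1-H1 and Co1-C3 turn into an agostic contact. At the end H1 and C3 are held by Co1 in an agostic contact, which the drawing does not show. On Co1, C4 starts opposite H1, and at the end it stands beside H1. At the start the alkene lies across the line from Co1 to H1, so its turn is part of the climb. This is one step of the cycle, from a complex treated as formed. No other reactive group of the molecule was examined.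

The forecaster was given the drawing, the kind of step, the method and a note on the starting form, and no number. The forecaster reasoned that the carbon monoxide ligands left the metal electron-poor and its hydride only modestly hydridic. It judged that the loss of back-donation during the alkene's turn would merge with the transfer and make up much of the barrier. It also reasoned that moving H1 to the aryl-bearing C3, with C2 still on the metal, built a crowded arrangement and cost conjugation with the ring. It dismissed the acylhydrazone and nitrothiophene as too remote to matter beyond a slight electron pull, and it recalled that hydride transfer to cobalt-bound alkenes was usually easy. For the end of the step, the forecaster weighed the new cobalt-carbon and carbon-hydrogen bonds against the lost alkene hold and conjugation, and it expected an agostic contact or a weak contact with the ring to recover part of the vacant-site penalty, leaving the energy almost level and slightly downhill. It pictured the saddle as a hydride still largely attached to the metal, with Co1-H1 stretched only a little and C3-H1 still long.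

Now for the calculation. One arrangement of the ligands was computed. All three points were calculated as singlets. Barriers count from the starting form, as gas-phase electronic energy. The path passes through a saddle point 10.2 kcal/mol above the start. The path began from one initial conformer. On the barrier the forecaster gave 12.0 kcal/mol, which is 1.8 kcal/mol too high. Counted from the start, the final form is 2.9 kcal/mol higher. For the end minus the start the forecast stood at -2.0 kcal/mol, 4.9 kcal/mol too low. Zero-point energy is not part of the electronic energies, and a hydrogen moves in this step.

Next come the atoms around H1. Co1-H1 passes from 1.47 Å through 1.50 Å at the top of the barrier to 1.74 Å. On Co1-H1 in the transition structure the forecaster offered 1.53 Å, which is 0.03 Å too long. At the top of the barrier C3-H1 is 1.64 Å, in the final form 1.17 Å. The guess for C3-H1 at the saddle, 1.70 Å, came out 0.06 Å too long. Co1-C3 passes from 2.08 Å through 2.15 Å at the top of the barrier to 2.22 Å. The alkene carbons and the remaining ligand follow. C3-C2 stands at 1.40 Å at the top of the barrier, against 1.39 Å in the starting form and 1.51 Å in the final form. At the top of the barrier Co1-C2 is 2.07 Å, in the final form 1.96 Å. In the starting form Co1-C4 is 1.84 Å, at the top of the barrier 1.78 Å, in the final form 1.77 Å. The angle C2-Co1-H1 measures 88° at the top of the barrier. The angle Co1-H1-C3 measures 86° at the top of the barrier. The drawing fixed which carbon ends on cobalt, and the calculation did not choose it.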